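Which groups sit on the reacting atoms? In `[O-][N+:5]([O-])=[CH:6]c1ccncc1.[CH2:9]=[O:2]>>O=[N+:5]([O-])[C@@H:6](c1ccncc1)[CH2:9][O-:2]`, C6 carries one hydrogen and a pyridine ring and is double-bonded to N5, which bears two oxygens; C9 carries two hydrogens and is double-bonded to O2. As drawn, from left to right, this step is an addition of a nitronate to an aldehyde, the carbon-carbon step of the Henry reaction. As drawn, a new bond C6-C9 forms, C6-N5 drops to a single bond, one bond from N5 to oxygen rises to a double bond and C9-O2 drops to a single bond, and the negative charge ends on O2.

What could be said of the height of this step from the structures alone? The forecaster judged the carbanion at C6 to be stabilized and not very reactive. The forecaster thought C9 about as open and reactive as a carbonyl carbon can be. It reasoned that the pair should pass through an early transition state. And what of the end of the step? The forecaster reasoned that gaining a carbon-carbon sigma bond for a carbon-oxygen pi bond should favour the product. It argued that the product would give up the delocalization of the nitronate and the conjugation with the pyridine ring. The forecaster concluded that near cancellation would leave the step downhill.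

One saddle point can carry several barriers. What has to be fixed first is the convention. Unless something else is named, an energy here is an electronic energy at ωB97M-V/def2-TZVP on geometries from B3LYP-D3(BJ)/ma-def2-SVP (with p functions on hydrogen) in a conductor-like polarizable continuum model of dimethyl sulfoxide, and a barrier is counted from the separated molecules; the geometries were optimised in that medium too. With that settled, how high is the climb? The calculation finds a 3.1 kcal/mol barrier in electronic energy above the separated molecules at ωB97M-V/def2-TZVP//B3LYP-D3(BJ)/ma-def2-SVP (with p functions on hydrogen) in a conductor-like polarizable continuum model of dimethyl sulfoxide. The blind forecast of 9.0 kcal/mol for the barrier in electronic energy above the separated molecules at ωB97M-V/def2-TZVP//B3LYP-D3(BJ)/ma-def2-SVP (with p functions on hydrogen) in a conductor-like polarizable continuum model of dimethyl sulfoxide came out 5.9 kcal/mol too high.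

What happens if the count starts elsewhere? The two partners can meet in a complex, the minimum at the reactant end of the path. From that complex, the climb comes to a 7.0 kcal/mol barrier in electronic energy above the complex of the two partners at ωB97M-V/def2-TZVP//B3LYP-D3(BJ)/ma-def2-SVP (with p functions on hydrogen) in a conductor-like polarizable continuum model of dimethyl sulfoxide. How far apart do the two zeros lie on the geometry's own level? Counted from the complex of the two partners the barrier in electronic energy at B3LYP-D3(BJ)/ma-def2-SVP (with p functions on hydrogen) in a conductor-like polarizable continuum model of dimethyl sulfoxide is 4.4 kcal/mol higher than counted from the separated molecules. Keep basis-set superposition in mind: with a double-zeta basis, partners that sit close use each other's basis functions, so the complex and the saddle point both come out a few kcal/mol too low relative to the separated molecules.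

Does the height depend on the method? Hold the geometries fixed and ask again, one method after another. With the saddle point and the minima on both sides kept as optimised at B3LYP-D3(BJ)/ma-def2-SVP (with p functions on hydrogen), the barrier in electronic energy above the separated molecules in a conductor-like polarizable continuum model of dimethyl sulfoxide comes to 2.4 kcal/mol at B3LYP-D3(BJ)/ma-def2-SVP (with p functions on hydrogen), 3.5 kcal/mol at B3LYP-D3(BJ)/def2-TZVP, 3.7 kcal/mol at M06-2X/def2-TZVP, 3.5 kcal/mol at ωB97X-D/def2-TZVP and 3.1 kcal/mol at ωB97M-V/def2-TZVP.

What remains is the surrounding medium. Three media can be compared on the same geometries. Going from the gas phase to a conductor-like polarizable continuum model of dichloromethane at B3LYP-D3(BJ)/ma-def2-SVP (with p functions on hydrogen), both on the geometries optimised in a conductor-like polarizable continuum model of dimethyl sulfoxide, in electronic energy, raises the barrier, counted from the separated molecules, by 4.8 kcal/mol. Going from the gas phase to a conductor-like polarizable continuum model of dimethyl sulfoxide at B3LYP-D3(BJ)/ma-def2-SVP (with p functions on hydrogen), both on the geometries optimised in a conductor-like polarizable continuum model of dimethyl sulfoxide, in electronic energy, raises the barrier, counted from the separated molecules, by 5.6 kcal/mol. Going from the gas phase to a conductor-like polarizable continuum model of water at B3LYP-D3(BJ)/ma-def2-SVP (with p functions on hydrogen), both on the geometries optimised in a conductor-like polarizable continuum model of dimethyl sulfoxide, in electronic energy, raises the barrier, counted from the separated molecules, by 5.6 kcal/mol.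

Where does the step lead? The reference has to be named before any sign is read. The ends of the path show a reaction energy of 3.2 kcal/mol in electronic energy between the minima at the two ends of the path at ωB97M-V/def2-TZVP//B3LYP-D3(BJ)/ma-def2-SVP (with p functions on hydrogen) in a conductor-like polarizable continuum model of dimethyl sulfoxide. The same minima give a reaction energy of 5.3 kcal/mol in electronic energy between the minima at the two ends of the path at B3LYP-D3(BJ)/ma-def2-SVP (with p functions on hydrogen) in a conductor-like polarizable continuum model of dimethyl sulfoxide. The separate molecules give a reaction energy of -1.9 kcal/mol in electronic energy between the separate, relaxed molecules of the two sides at ωB97M-V/def2-TZVP//B3LYP-D3(BJ)/ma-def2-SVP (with p functions on hydrogen) in a conductor-like polarizable continuum model of dimethyl sulfoxide. Concerning the energy of the two sides, the blind forecast of -6.0 kcal/mol for the reaction energy in electronic energy between the separate, relaxed molecules of the two sides at ωB97M-V/def2-TZVP//B3LYP-D3(BJ)/ma-def2-SVP (with p functions on hydrogen) in a conductor-like polarizable continuum model of dimethyl sulfoxide came out 4.1 kcal/mol too low.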